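`C[C:9]1(O)[O:4][C:7]12C(O)=C[CH2:8]2`

Two bonds have to go and one has to come: C9-O4 breaks, C8-C7 breaks, and C9-C8 forms, while C7-O4 rises to a double bond. That is the whole bookkeeping for turning `C[C:9]1(O)[O:4][C:7]12C(O)=C[CH2:8]2` into `C[C:9]1(O)[CH2:8]C=C(O)[C:7]1=[O:4]`.

Reading the starting material as drawn, O4 bridges C9 and C7 in a three-membered ring, and C7 is also the spiro atom of a four-membered carbon ring that holds the methylene C8. C9 carries a methyl and a hydroxyl group. In the product the small rings are gone. C8 now sits on C9, C7 has become a ketone carbon with O4, and the carbons make up a five-membered ring. The methylene has walked from one carbon of the oxygen bridge to the other.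

At the saddle point the reacting atoms C9, O4, C7 and C8 form a ring of four atoms. The structures of the saddle point and of the minima on both sides were optimised at B3LYP-D3(BJ)/def2-SVP, and the other levels were applied to those same structures.

How high is the climb for this shift, and how does the answer depend on the level named beside it? A word on conventions before any number: unless something else is named, an energy here is an electronic energy at B3LYP-D3(BJ)/def2-SVP in the gas phase, and a barrier is counted from the minimum at the reactant end of the path.

For the step as optimised, the calculation finds a 31.8 kcal/mol barrier in electronic energy above the minimum at the reactant end of the path at B3LYP-D3(BJ)/def2-SVP in the gas phase. Across the whole step it comes with a reaction energy of -47.7 kcal/mol in electronic energy between the minima at the two ends of the path at B3LYP-D3(BJ)/def2-SVP in the gas phase.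

What does the next level say of the same shift? The single points there return a 37.1 kcal/mol barrier in electronic energy above the minimum at the reactant end of the path at M06-2X/def2-TZVP//B3LYP-D3(BJ)/def2-SVP in the gas phase. Set against the starting level, in electronic energy in the gas phase, the change from B3LYP-D3(BJ)/def2-SVP to M06-2X/def2-TZVP//B3LYP-D3(BJ)/def2-SVP raises the barrier, counted from the minimum at the reactant end of the path, by 5.2 kcal/mol. From end to end this level has a reaction energy of -42.8 kcal/mol in electronic energy between the minima at the two ends of the path at M06-2X/def2-TZVP//B3LYP-D3(BJ)/def2-SVP in the gas phase.

The remaining level yields a 33.9 kcal/mol barrier in electronic energy above the minimum at the reactant end of the path at ωB97M-V/def2-TZVP//B3LYP-D3(BJ)/def2-SVP in the gas phase, alongside a reaction energy of -45.0 kcal/mol in electronic energy between the minima at the two ends of the path at ωB97M-V/def2-TZVP//B3LYP-D3(BJ)/def2-SVP in the gas phase. As for its shift, in electronic energy in the gas phase, the change from B3LYP-D3(BJ)/def2-SVP to ωB97M-V/def2-TZVP//B3LYP-D3(BJ)/def2-SVP raises the barrier, counted from the minimum at the reactant end of the path, by 2.0 kcal/mol.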